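`N#C[c:4]1[cH:2][cH:5]o[cH:6]1.c1csc([CH:3]=[O:1])c1`

Student: How high is the barrier of this cycloaddition, and how does the number depend on the level at which it is taken?

Tutor: Begin with the ring of atoms in which the bonds change. At the saddle point the reacting atoms C6, C4, C2, C5, O1 and C3 form a ring of six atoms, and the approach is endo. Four of them come from the furan `N#C[c:4]1[cH:2][cH:5]o[cH:6]1`, which carries its cyano group on C4. The other two, C3 and O1, are the aldehyde group of `c1csc([CH:3]=[O:1])c1`, and C3 also holds the thienyl ring.

Now read the changes off the drawn structures. C6-C3 forms and C5-O1 forms. In the furan part, C6-C4 drops to a single bond and C2-C5 drops to a single bond, while C4-C2 rises to a double bond. The carbonyl bond C3-O1 drops to a single bond. The product is the bicycle `N#C[C:4]1=[CH:2][C@@H:5]2O[C@H:6]1[C@H:3](c1cccs1)[O:1]2`, in which the old furan oxygen and O1 both bridge between the same carbon framework.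

What does it cost to reach that six-membered arrangement, and where does the product lie against the two starting molecules? Before any energy, the convention: the level is B3LYP-D3(BJ)/def2-SVP in the gas phase and the energies are given in electronic energy, unless something else is named; a barrier is counted from the separated molecules. The saddle point and the minima on both sides were optimised at that level, and every other level named below is a single point on those structures.

With the geometry's own level, the calculation finds a barrier of 27.0 kcal/mol in electronic energy above the separated molecules at B3LYP-D3(BJ)/def2-SVP in the gas phase. For the two sides of the equation it yields a reaction energy in electronic energy between the separate, relaxed molecules of the two sides at B3LYP-D3(BJ)/def2-SVP in the gas phase that comes to 10.4 kcal/mol.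

What happens when only the basis set is exchanged? The result is a barrier of 26.2 kcal/mol in electronic energy above the separated molecules at B3LYP-D3(BJ)/6-31G(d)//B3LYP-D3(BJ)/def2-SVP in the gas phase. Set against the starting level, in electronic energy in the gas phase, the change from B3LYP-D3(BJ)/def2-SVP to B3LYP-D3(BJ)/6-31G(d)//B3LYP-D3(BJ)/def2-SVP moves the barrier, counted from the separated molecules, by 0.8 kcal/mol, which counts as about the same.

Next, keep the basis set of the geometry and exchange the other part of the name. This single point comes out with a barrier of 22.9 kcal/mol in electronic energy above the separated molecules at PBE0-D3(BJ)/def2-SVP//B3LYP-D3(BJ)/def2-SVP in the gas phase. Here, in electronic energy in the gas phase, the change from B3LYP-D3(BJ)/def2-SVP to PBE0-D3(BJ)/def2-SVP//B3LYP-D3(BJ)/def2-SVP lowers the barrier, counted from the separated molecules, by 4.1 kcal/mol. The product side then stands at a reaction energy in electronic energy between the separate, relaxed molecules of the two sides at PBE0-D3(BJ)/def2-SVP//B3LYP-D3(BJ)/def2-SVP in the gas phase that comes to 2.4 kcal/mol.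

Two levels remain, both with the triple-zeta basis. One of them has a barrier of 29.4 kcal/mol in electronic energy above the separated molecules at M06-2X/def2-TZVP//B3LYP-D3(BJ)/def2-SVP in the gas phase. As for its shift, in electronic energy in the gas phase, the change from B3LYP-D3(BJ)/def2-SVP to M06-2X/def2-TZVP//B3LYP-D3(BJ)/def2-SVP raises the barrier, counted from the separated molecules, by 2.5 kcal/mol. And for the remaining one, in electronic energy in the gas phase, the change from B3LYP-D3(BJ)/def2-SVP to ωB97M-V/def2-TZVP//B3LYP-D3(BJ)/def2-SVP raises the barrier, counted from the separated molecules, by 1.2 kcal/mol.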